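`N1OC1[N:7]=[CH2:8].[OH2:3]>>N1OC1[N:7]([OH:3])[CH3:8]` Read off the drawing, three bonds form or break: C8-H3 forms, N7-O3 forms, O3-H3 breaks. The partners are water and an imine whose nitrogen hangs on the carbon of a three-membered ring made of carbon, nitrogen and oxygen. The product is a hydroxylamine carrying a new methyl group. For the starting geometry, the reactant end of the path is one complex in which the two partners lie side by side.

In e, and in the order reactant end of the path, transition state, product end, the named atoms bear these IAO charges, at B3LYP-D3(BJ)/def2-SVP: H3 0.33, 0.27, 0.13; O3 -0.70, -0.59, -0.46; N7 -0.26, -0.08, -0.09; C8 -0.07, -0.34, -0.28.

C8 is the terminal methylene carbon of the imine, the atom that turns into the methyl group, and among the named atoms C8 has become more negative by 0.27 e on the way to the transition state, more than any other. N7 is the imine nitrogen, placed between that methylene carbon and the ring carbon, and among the named atoms N7 has become more positive by 0.18 e on the way to the transition state, more than any other.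

Again reactant end, transition state, product end of the path: the Wiberg orders (IAO basis, at B3LYP-D3(BJ)/def2-SVP) of the bonds that change: C8-H3 0.00, 0.50, 0.95; N7-O3 0.03, 0.55, 0.96; O3-H3 0.89, 0.36, 0.00; C8-N7 1.95, 1.29, 1.00.

A synchronicity of 1 would mean that the bonds that form or break (C8-H3, N7-O3 and O3-H3) have all gone through the same share of their change in bond order at the transition state; it is 0.96, and the bonds that only change their order are not counted in it.

The reacting atoms close a ring of four atoms at the transition state: the hydrogen and oxygen of water, the imine nitrogen and the methylene carbon. O3-H3 is the bond of water that breaks, and the transition state has a single imaginary frequency of 2254i cm-1; of the stretching of the three forming and breaking bonds in that mode O3-H3 makes up the largest share, 60%.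

Added up over the changing bonds that end at one atom, the Wiberg orders at the reactant end of the path, at the transition state and at the product end come to: C8 (C8-H3 and C8-N7): 1.95, 1.79, 1.95, lowest at the transition state; N7 (N7-O3 and C8-N7): 1.98, 1.84, 1.96, lowest at the transition state.

For this addition of water across the imine group, with oxygen ending on nitrogen and hydrogen on carbon, the calculation gives a barrier in electronic energy above the separated molecules at ωB97M-V/def2-TZVP//B3LYP-D3(BJ)/def2-SVP in the gas phase that comes to 81.0 kcal/mol.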